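Groups at the reacting atoms, as drawn in `C[Se@@:9](=[O:5])[C:1]1([CH3:2])CCCC1>>C[Se:9][OH:5].C1CC[C:1](=[CH2:2])C1`: Se9 carries a methyl group, a doubly bonded oxygen O5, and a bond to C1, and the drawing marks a configuration at Se9. C1 is a ring carbon with no hydrogen on it; its four bonds go to Se9, to the methyl carbon C2 and to two ring neighbours.

As drawn, from left to right, this step is a selenoxide syn elimination.

Notes to self on the reactant: the ring is a cyclopentane, made of C1 and four unlabelled methylene carbons. C2 has three hydrogens, and H2 is the one named. Trace the chain of bonds from one end: O5 to Se9, Se9 to C1, C1 to C2, C2 to H2. Both ends of that chain are involved in the reaction, and O5 and H2 share no bond in the reactant.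

Now the bond changes, all within one step. H2-O5 forms. H2-C2 breaks. C1-Se9 breaks. C2-C1 rises to a double bond. Se9-O5 drops to a single bond. That makes two bonds broken and one new bond, plus the two bonds whose order changes. The ring methylene carbons next to C1 keep their hydrogens, and the methyl group on selenium stays where it is.

Two separate molecules come out. One is the ring with a new exocyclic double bond, ending in a methylene C2 that bears two hydrogens. The other is a small selenium compound: Se9 keeps its methyl group and now holds O5 by a single bond, and O5 bears the former H2 as a hydroxyl group.

Barriers from the reactant at its lowest located minimum, in electronic energy, in the gas phase, on geometries optimised at B3LYP-D3(BJ)/def2-SVP.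

+0.7 kcal/mol: by so much this step's barrier moves from M06-2X/def2-TZVP, 24.8 kcal/mol, to ωB97M-V/def2-TZVP, 25.5 kcal/mol.

Eight of ten of the 62 steps of its class computed alike show a move between +0.4 kcal/mol and +1.1 kcal/mol, with a median of +0.8 kcal/mol: this step lies inside that span.

Add the class's median to a barrier at M06-2X/def2-TZVP: in eight of ten or more of these steps the sum lay within 0.4 kcal/mol of the barrier at ωB97M-V/def2-TZVP; on a next step of the class allow for as much.

For this step too the sum came within the allowance: 25.6 kcal/mol, 0.1 kcal/mol from its barrier at ωB97M-V/def2-TZVP; without the median added the miss is 0.7 kcal/mol; this step is itself among the 62 steps counted.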